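`C[N+:5](=[CH2:8])[C-:1](c1cccnc1)[CH:2]=[C:10](C)[CH3:4]>>C[N:5]([CH3:8])/[C:1](c1cccnc1)=[CH:2]\[C:10](C)=[CH2:4]`

`CC[C-:1]([N+:5](C)=[CH2:8])[CH:2]=[C:10](C)[CH3:4]>>CC/[C:1]([N:5](C)[CH3:8])=[CH:2]/[C:10](C)=[CH2:4]`

As drawn, from left to right, either reaction is a [1,6] shift of hydrogen from a methyl group, cis to the dipole on the far carbon of the vinyl group, to the methylene end of a vinyl azomethine ylide, giving an N-methyl-1-aminodiene.

One group separates the two reactions: the 3-pyridyl member carries a 3-pyridyl ring on C1, and the ethyl member carries an ethyl group on that same carbon. The rest of each reactant is the same. N5 bears a methyl group, is double-bonded to the methylene carbon C8 and single-bonded to C1, with the positive charge drawn on N5 and the negative charge on C1. C1 also holds the vinyl carbon C2, and C2 is double-bonded to C10, which carries two methyl groups, C4 being one of them. In both members the hydrogen H4 passes from C4 to C8: the H4-C8 bond forms and the H4-C4 bond breaks. The C4-C10 and C2-C1 bonds each rise to a double bond, and the C10-C2 and N5-C8 bonds each drop to a single bond. The changed group stands on neither end of the hydrogen shift. Its carbon, C1, is two bonds from C8 through N5, three bonds from C4 through C2 and C10, and one end of the C2-C1 bond. Each product is a neutral open-chain diene in which N5 bears two methyl groups and C1 keeps the member's group.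

One set of geometries, from B3LYP-D3(BJ)/def2-SVP, serves both levels; a barrier means, for both members, the height above the reactant at its lowest located minimum; two barriers that lie 1.0 kcal/mol or less apart count as too close to call; electronic energy and the gas phase apply to every barrier here.

At B3LYP-D3(BJ)/def2-SVP the calculation gives 7.4 kcal/mol for the 3-pyridyl member and 5.7 kcal/mol for the ethyl member; the ethyl member's is the lower by 1.7 kcal/mol.

At B3LYP-D3(BJ)/def2-TZVP the barrier is 9.5 kcal/mol for the 3-pyridyl member and 7.8 kcal/mol for the ethyl member: the ethyl member has the lower barrier, by 1.7 kcal/mol.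

The 3-pyridyl member's barrier moves by +2.1 kcal/mol from B3LYP-D3(BJ)/def2-SVP to B3LYP-D3(BJ)/def2-TZVP, the ethyl member's by +2.1 kcal/mol; the gap, the ethyl member's barrier less the 3-pyridyl member's, stays at -1.7 kcal/mol: unchanged to the tenth.

Over 41 counted pairs, made of 49 reactions of this class, barriers move by 2.2 kcal/mol in the median, gaps by 0.2 kcal/mol, each taken without its sign; in eight of ten pairs the gap moves by 0.4 kcal/mol at most; of the 23 pairs whose gap is called at B3LYP-D3(BJ)/def2-SVP, the order at B3LYP-D3(BJ)/def2-TZVP is the same in 21, the reverse in none and too close to call in 2; this pair is among those counted.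

Should a further pair of this class come up, take the gap at B3LYP-D3(BJ)/def2-SVP as the estimate of the gap at B3LYP-D3(BJ)/def2-TZVP, usually to within 0.4 kcal/mol; the barriers themselves move at least twice as far: 2.2 kcal/mol in the median against 0.2 kcal/mol; what is counted is what the change of level does to a pair's gap, not the error of either level.

This pair's own move of the gap, 0.0 kcal/mol, lies within the 0.4 kcal/mol that covers eight cases of ten; the ethyl member has the lower barrier at B3LYP-D3(BJ)/def2-SVP and at B3LYP-D3(BJ)/def2-TZVP alike: the order holds.

How often such an estimate holds was counted on some computed cases of the class; for further cases it may hold less often.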